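We write the step on the board: `c1cccc(c1Oc1ncnc2ccc(C)cc21)/C=C/C(=O)/[CH:8]=[CH:2]/c1c(cccc1Cl)Cl.o1[cH:3][cH:4][cH:1][cH:7]1>>c1(Oc2c3cc(C)ccc3ncn2)c(cccc1)/C=C/C(=O)[C@H:8]1[C@H:3]2O[C@H:7]([CH:1]=[CH:4]2)[C@@H:2]1c1c(Cl)cccc1Cl`

The forecaster thought at once that the furan would serve as the four-carbon diene and that C8-C2 would be the two-carbon partner. The forecaster was shown the drawings, the bonds that change, the method and the questions, but no number. Let us read the drawing ourselves. C2 carries the dichlorophenyl ring, and C8 is bonded to the ketone carbon. C7 and C3 are the two furan carbons bonded to oxygen. In the product, C2-C7 and C8-C3 are new bonds, and that oxygen bridges C7 and C3. C1-C4 turns into a double bond, while C8-C2, C7-C1 and C4-C3 each drop to a single bond.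

How high should the barrier be? The forecaster reasoned that the furan would be a poor diene because it would have to give up the stabilization of its ring. It judged the disubstituted alkene to be a demanding partner as well. The forecaster pictured the dichlorophenyl ring twisted by its ortho chlorines and offering little conjugation. Both points should raise the barrier. Contact between that ring and the furan should give some of this back, and the pull of the chlorinated ring should do the same. The forecaster weighed these effects and guessed a single figure for the barrier.

What about the two new bonds? The forecaster reasoned that the ketone would polarize C8-C2 and make C2 the electrophilic site. It expected C7 to attack there, and it expected charge to build on C8 as an enolate-like centre. It concluded that C2-C7 would be the shorter of the two at the transition state and that C8-C3 would be the longer. The forecaster thought the aryl group on C2 would moderate that difference and would not reverse it.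

Now we turn to the calculation.

Read left to right, the step is a Diels-Alder reaction.

The origin of both geometries and energies is a neural network potential named OrbMol v2. The potential approximates ωB97M-V with def2-TZVPD. Geometries and energies both include a correction from a small network trained on similar steps at the potential's target DFT level.

Gas-phase electronic energy is meant, counted from the separated molecules.

How high is the barrier, then? The calculation arrives at a 21.3 kcal/mol barrier. The blind guess of 21.0 kcal/mol for the barrier lies 0.3 kcal/mol under the calculated value. One initial conformer underlies the barrier.

For the step as a whole, we write down a reaction energy of -4.9 kcal/mol between the isolated, relaxed molecules of both sides.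

Next we ask how far the bonds have changed at the saddle point. Charges and Wiberg bond orders were taken from GFN2-xTB. The alkene of the substrate has a C8-C2 bond order of 1.37 at the transition state. Around the furan carbons we find a C7-C1 bond order of 1.28, a C1-C4 bond order of 1.56 and a C4-C3 bond order of 1.31. The two new bonds show a C2-C7 bond order of 0.40 and a C8-C3 bond order of 0.32.

Now the lengths of those two bonds. The computed saddle point shows C2-C7 measuring 2.03 Å. The guess of 2.10 Å for C2-C7 is 0.07 Å longer than the calculated value. On the product side we note C2-C7 measuring 1.57 Å at the path's end, and beside it C8-C3 measuring 1.58 Å at the product end of the path. Back at the saddle point, the second new bond shows a C8-C3 distance of 2.18 Å in the transition state. The guess of 2.40 Å for C8-C3 is 0.22 Å longer than the calculated value. The carbonyl group on the alkene lies away from the diene (exo), and the other approach is not told here.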